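`O1C2[CH:8]([OH:5])[CH:9]12.O=[C:1]=[O:6]`

C9-C1 and O6-H5 have to form, and C9-C8 and O5-H5 have to break, in this reaction: `O1C2[CH:8]([OH:5])[CH:9]12.O=[C:1]=[O:6]>>O=[C:1]([OH:6])[CH:9]1OC1[CH:8]=[O:5]`. What changes in this step is this: a carbon-carbon bond forms, a hydrogen-oxygen bond forms, a carbon-carbon bond breaks, a hydrogen-oxygen bond breaks, a carbon-oxygen single bond becomes a double bond and a carbon-oxygen double bond becomes a single bond; the class of this step holds steps that start from two molecules, taken from a public data set and computed anew, that share one pattern of such changes with it. In the steps of one class the same bonds change and the same ones share an atom; the members have at most 10 non-hydrogen atoms.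

One molecule is a compact bicyclic alcohol with four ring atoms: C8, C9, an unlabelled carbon and an unlabelled oxygen. C8, C9 and the unlabelled carbon make a three-membered carbon ring, and the oxygen bridges C9 and the unlabelled carbon, giving a three-membered oxygen ring on that same edge. C8 carries one hydrogen and the hydroxyl group, O5 with H5; C9 carries one hydrogen. The other molecule is carbon dioxide, with C1 at its centre and O6 as one of its two oxygens. C9-C1 forms and C9-C8 breaks, which opens the carbon ring. H5 passes from O5 to O6: O5-H5 breaks and O6-H5 forms. C8-O5 rises to a double bond and C1-O6 drops to a single bond. At the saddle point the reacting atoms form a ring of six atoms: C9, C8, O5, H5, O6 and C1. The product is an epoxide in which C9 now bears a carboxylic acid group built on C1, and the unlabelled ring carbon bears an aldehyde group built on C8 and O5.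

Geometries from B3LYP-D3(BJ)/def2-SVP; on them electronic energies in the gas phase, barriers from the separated molecules. This step's barrier reads 20.7 kcal/mol at B3LYP-D3(BJ)/def2-SVP and 27.1 kcal/mol at ωB97M-V/def2-TZVP, a move by +6.4 kcal/mol. Eight of ten of the 119 steps of its class computed alike show a move between +7.4 kcal/mol and +12.7 kcal/mol, with a median of +9.9 kcal/mol: this step lies under the lower end of that span. What carries over to a next step computed alike is the barrier at B3LYP-D3(BJ)/def2-SVP plus the class's median, with an allowance of 2.8 kcal/mol, as an estimate of the barrier at ωB97M-V/def2-TZVP: the sum lay that near in eight of ten or more of the steps counted. Taken as it is, this step's barrier at B3LYP-D3(BJ)/def2-SVP misses the one at ωB97M-V/def2-TZVP by 6.4 kcal/mol; the sum with the median, 30.6 kcal/mol, is 3.5 kcal/mol off, outside the allowance. This step is itself among the 119 steps counted.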